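In `C[N@+:4](c1ccccc1F)([CH2:7][C:8]#[CH:6])[O-:2]>>C[N:4](c1ccccc1F)[O:2][CH:6]=[C:8]=[CH2:7]`, the bonds that have to be made and broken are C6-O2, which forms, and C7-N4, which breaks. The step drawn here, read from left to right, is a [2,3] shift of propargylamine N-oxides to O-allenyl hydroxylamines. The reactant `C[N@+:4](c1ccccc1F)([CH2:7][C:8]#[CH:6])[O-:2]` is an amine N-oxide: N4 carries a formal positive charge and four different substituents, namely a methyl group, an ortho-fluorophenyl group, the oxygen O2 with its formal negative charge, and the propargyl methylene carbon C7. This methylene carbon is joined to C8, and C8 is triply bonded to the terminal carbon C6, which bears one hydrogen. The bond to be made links O2 to that terminal alkyne carbon, and the bond to be broken joins N4 to the carbon at the other end of the three-carbon chain. Along the chain, C8-C7 rises to a double bond, and C6-C8 goes from triple to double. The product `C[N:4](c1ccccc1F)[O:2][CH:6]=[C:8]=[CH2:7]` is new in its allene unit, running from C6 through C8 to C7: C6 now bears O2 and one hydrogen, C7 is a terminal methylene, and N4 and O2 have lost their formal charges. Both barriers are electronic energies in the gas phase, counted from the reactant at its lowest located minimum, on geometries from B3LYP-D3(BJ)/def2-SVP. The barrier of this step: 22.8 kcal/mol at M06-2X/def2-TZVP; 21.8 kcal/mol at ωB97M-V/def2-TZVP; the move, -1.0 kcal/mol. In its class the 36 steps computed alike have a median move of -2.0 kcal/mol; eight of ten of those steps lie between -2.7 kcal/mol and -1.0 kcal/mol: this step lies at the upper edge of that span. On a next step computed alike the M06-2X/def2-TZVP barrier and the class's median together estimate the barrier that ωB97M-V/def2-TZVP would give, allowance 1.0 kcal/mol: no fewer than eight of ten counted steps lay within the allowance. Left as they are, this step's two barriers are 1.0 kcal/mol apart; with the median added the sum reads 20.8 kcal/mol and misses by 1.0 kcal/mol: within the allowance. The 36 steps counted include this step.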